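In `CC(=O)[CH:8]=[N+:6]=[N-:7].C1CC[C:3](=[S:1])C1>>CC(=O)[C@H:8]1[N:6]=[N:7][C:3]2(CCCC2)[S:1]1`, two bonds have to be made, C8-S1 and N7-C3. As drawn, from left to right, this step is a 1,3-dipolar cycloaddition of a diazo compound to a thiocarbonyl group. The diazo compound `CC(=O)[CH:8]=[N+:6]=[N-:7]` contains a chain of three atoms, C8, N6 and N7, with the formal positive charge on N6 and the formal negative charge on N7. C8, the carbon end of this chain, bears one hydrogen and an acetyl group. The thiocarbonyl compound `[S:1]=[C:3]1CCCC1` is a cyclopentane ring in which C3, one of the five ring carbons, carries S1 through a double bond. No bond is drawn as breaking outright: S1-C3 drops to a single bond, and C8-N6 drops to a single bond. The new bonds close a ring of five atoms, C8, N6, N7, C3 and S1. In the product C3 belongs to two rings, this new one and the cyclopentane ring, and carries no hydrogen. C8 is a stereocentre, with hydrogen, the acetyl group, N6 and S1 as its four substituents. The drawn product carries no formal charges. All barriers rest on electronic energies from B3LYP-D3(BJ)/def2-SVP; the structures are the gas-phase ones throughout, and a solvent model is laid on them in single-point calculations; every barrier is taken from the separated molecules. For this step a barrier of 9.8 kcal/mol in a conductor-like polarizable continuum model of acetonitrile stands beside one of 9.3 kcal/mol in the SMD (solvation model based on density) continuum model of acetonitrile; the shift with the change of model is -0.5 kcal/mol. With 48 steps of this class counted, this change of model moves the barrier by -0.6 kcal/mol in the median; -0.9 kcal/mol to -0.1 kcal/mol covers eight of ten steps; this step, itself counted, lies within that span. Turning to a further step of this class, the class's rule gives that step's barrier in the SMD model of acetonitrile as the one in the conductor-like model of acetonitrile less 0.6 kcal/mol, plus or minus 0.5 kcal/mol, the farthest that the span runs from its median; the margin is as wide as the shift scatters in the class and says nothing of a model's accuracy; the margin of this class is larger than half of its median shift (0.5 kcal/mol against 0.6 kcal/mol): in eight of ten counted steps the barrier shifts the same way, by -0.9 kcal/mol at one end and -0.1 kcal/mol at the other. For the step at hand, 9.8 kcal/mol less 0.6 kcal/mol gives 9.2 kcal/mol; the calculation in the SMD model of acetonitrile gives 9.3 kcal/mol; the gap, 0.1 kcal/mol, lies inside the margin; the barrier in the conductor-like model of acetonitrile, left as it is, lies 0.5 kcal/mol from the value computed in the SMD model of acetonitrile.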